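What is the barrier of the step `COC(=O)C[N+:1](=[CH2:5])[O-:7].CC[C:8](C)=[CH2:3]>>CC[C@:8]1(C)[CH2:5][N:1](CC(=O)OC)[O:7][CH2:3]1`, and how does its value depend on the level of theory at which it is quoted?

In the first reactant, N1 carries a formal positive charge and is bonded to the methylene end C5, to the negatively charged O7, and to a methylene group bearing the ester group. The ester group therefore stands one carbon away from N1. In the second reactant, C3 is a bare methylene end, while C8 carries a methyl group and an ethyl group.

As drawn, from left to right, this step is a 1,3-dipolar cycloaddition of a nitrone to an alkene.

Two bonds form: C5-C8 and O7-C3. C5-N1 drops to a single bond, and C8-C3 drops to a single bond. The product is a five-membered ring of C3, C8, C5, N1 and O7, and C8 now has four carbon neighbours.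

From these structures, the forecaster expected the usual barrier for a nitrone meeting an ordinary alkene, plus an added cost for forming a bond at the fully substituted C8. It reasoned that two pi bonds give way to two sigma bonds as the ring closes, so the step should be strongly exothermic. The forecaster thought the release should be somewhat smaller than for an unsubstituted alkene, because the quaternary centre would cost energy.

What follows is electronic energy at ωB97M-V/def2-TZVP on geometries from B3LYP-D3(BJ)/def2-SVP in the gas phase, with each barrier counted from the separated molecules, wherever nothing else is named.

The step has a barrier of 17.1 kcal/mol at ωB97M-V/def2-TZVP//B3LYP-D3(BJ)/def2-SVP in the gas phase, in electronic energy, above the separated molecules.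

The blind forecast of 16.0 kcal/mol for the barrier in electronic energy above the separated molecules at ωB97M-V/def2-TZVP//B3LYP-D3(BJ)/def2-SVP in the gas phase came out 1.1 kcal/mol too low, which counts as a hit.

What do other levels give for the same saddle point? Keeping the structures of the saddle point and of the minima on both sides as B3LYP-D3(BJ)/def2-SVP gave them, the barrier in electronic energy above the separated molecules in the gas phase is 10.1 kcal/mol at B3LYP-D3(BJ)/def2-SVP, 9.4 kcal/mol at PBE0-D3(BJ)/def2-SVP, 16.6 kcal/mol at ωB97X-D/6-311+G(d,p), 18.7 kcal/mol at ωB97X-D/def2-TZVP and 17.1 kcal/mol at ωB97M-V/def2-TZVP.

Set against the starting value, in electronic energy in the gas phase, the change from B3LYP-D3(BJ)/def2-SVP to PBE0-D3(BJ)/def2-SVP//B3LYP-D3(BJ)/def2-SVP moves the barrier, counted from the separated molecules, by 0.7 kcal/mol: the two values count as about the same. In the second comparison, in electronic energy in the gas phase, the change from B3LYP-D3(BJ)/def2-SVP to ωB97X-D/6-311+G(d,p)//B3LYP-D3(BJ)/def2-SVP raises the barrier, counted from the separated molecules, by 6.5 kcal/mol. The third runs the same way: in electronic energy in the gas phase, the change from B3LYP-D3(BJ)/def2-SVP to ωB97X-D/def2-TZVP//B3LYP-D3(BJ)/def2-SVP raises the barrier, counted from the separated molecules, by 8.6 kcal/mol.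

Where does the step lead?

The two sides differ by a reaction energy of -34.8 kcal/mol at ωB97M-V/def2-TZVP//B3LYP-D3(BJ)/def2-SVP in the gas phase, in electronic energy, between the separate, relaxed molecules of the two sides.

The blind forecast of -26.0 kcal/mol for the reaction energy in electronic energy between the separate, relaxed molecules of the two sides at ωB97M-V/def2-TZVP//B3LYP-D3(BJ)/def2-SVP in the gas phase came out 8.8 kcal/mol too high.

The path spans a reaction energy of -31.6 kcal/mol at ωB97M-V/def2-TZVP//B3LYP-D3(BJ)/def2-SVP in the gas phase, in electronic energy, between the minima at the two ends of the path.

It also spans a reaction energy of -26.3 kcal/mol at B3LYP-D3(BJ)/def2-SVP in the gas phase, in electronic energy, between the minima at the two ends of the path.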